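`[N-:2]=[N+:4]=[O:6].CC(C)(C)[CH:3]=[CH2:7]>>CC(C)(C)[C@H:3]1[O:6][N:4]=[N:2][CH2:7]1`

`[N-:2]=[N+:4]=[O:6].CC(=O)N(C)[CH:3]=[CH2:7]>>CC(=O)N(C)[C@H:3]1[O:6][N:4]=[N:2][CH2:7]1`

Read from left to right, both reactions drawn here are of one class: each is a 1,3-dipolar cycloaddition of nitrous oxide to an alkene.

Common to the tert-butyl member and the acetyl(methyl)amino member is nitrous oxide, a chain of three atoms in which N4 stands in the centre with a formal positive charge, N2 at one end with a formal negative charge, and O6 at the other end. Common too is the alkene unit: C3 is doubly bonded to C7, C7 is a terminal methylene carbon, and C3 carries one hydrogen and one further group. Two bonds form, O6-C3 and N2-C7, and no bond breaks in the drawing. C3-C7 drops to a single bond, and O6-N4 drops to a single bond. The one group that differs stands on C3, an atom that gains a bond. In the tert-butyl member it is joined to C3 through a quaternary carbon bearing three methyl groups; in the acetyl(methyl)amino member it is joined to C3 through an amide nitrogen bearing a methyl group and an acetyl group. Each product is a neutral ring of five atoms, running C3, O6, N4, N2, C7, with a double bond between N4 and N2 and the varied group still on C3.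

Every barrier below is an electronic energy in the gas phase; one set of geometries, from B3LYP-D3(BJ)/def2-SVP, serves both levels; both members' barriers are counted from the separated molecules; two barriers that lie 1.0 kcal/mol or less apart count as too close to call.

At B3LYP/def2-SVP the calculation gives 27.1 kcal/mol for the tert-butyl member and 25.9 kcal/mol for the acetyl(methyl)amino member: the two lie 1.2 kcal/mol apart, and the acetyl(methyl)amino member has the lower barrier.

At B3LYP-D3(BJ)/def2-SVP one finds a barrier of 21.6 kcal/mol for the tert-butyl member and of 21.0 kcal/mol for the acetyl(methyl)amino member, a gap of 0.6 kcal/mol: too close to call.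

With the change of level the tert-butyl member's barrier moves by -5.5 kcal/mol and the acetyl(methyl)amino member's by -4.9 kcal/mol; the gap between the two, counted as the acetyl(methyl)amino member's barrier less the tert-butyl member's, changes from -1.2 kcal/mol to -0.6 kcal/mol, by 0.6 kcal/mol.

Over 245 counted pairs, made of 216 reactions of this class, a barrier's move has a median size of 5.6 kcal/mol, a gap's move one of 0.4 kcal/mol, and eight of ten gaps move by no more than 0.8 kcal/mol; taken over the 124 pairs whose gap is called at B3LYP/def2-SVP: the same order at B3LYP-D3(BJ)/def2-SVP in 110, the other order in none, too close to call in 14; this pair is among those counted.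

With a further pair of the class in view, the gap at B3LYP/def2-SVP stands for the gap at B3LYP-D3(BJ)/def2-SVP, give or take 0.8 kcal/mol in eight cases of ten; a single barrier is another matter: its median move, 5.6 kcal/mol, is at least twice the gap's, 0.4 kcal/mol; these numbers are on the change of level alone, not on how true either level is.

For this pair the gap's move is 0.6 kcal/mol: within the 0.8 kcal/mol that covers eight cases of ten; the order of the two is called at B3LYP/def2-SVP and too close to call at B3LYP-D3(BJ)/def2-SVP.

How often such an estimate holds was counted on some computed cases of the class; for further cases it may hold less often.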